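I start with what is drawn. The diene `[CH2:3]=[CH:1][CH:6]=[CH2:9]` carries no substituent on any of its four carbons. The imine `C/[N:4]=[CH:5]/C1CC1` has a methyl group on N4 and a cyclopropyl group on C5. C5 and N4 are the two ends of its double bond. The diene's ends are C3 and C9. Now I write the whole change: `[CH2:3]=[CH:1][CH:6]=[CH2:9].C/[N:4]=[CH:5]/C1CC1>>C[N:4]1[CH2:9][CH:6]=[CH:1][CH2:3][C@@H:5]1C1CC1`. Two bonds form, C3-C5 and C9-N4. C5-N4 drops to a single bond. C3-C1 and C6-C9 drop to single bonds, and C1-C6 rises to a double bond. The product is a six-membered ring with the methyl group on N4 and the cyclopropyl group on C5. The saddle point I follow is the exo one.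

The step drawn here, read from left to right, is a hetero-Diels-Alder reaction of a diene with a heterodienophile.

How high should the climb be? The forecaster reasoned that neither the methyl group nor the cyclopropyl group would withdraw electrons from the imine. It expected a mediocre electronic match between the partners. The barrier should then sit above what an activated dienophile would give. And the energy of the whole step? The forecaster judged that turning two pi bonds into two sigma bonds would be strongly downhill. It expected less gain than with an all-carbon dienophile because a carbon-nitrogen pi bond would be comparatively strong against the sigma bond replacing it.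

I commit to one convention: unless something else is named, barriers are counted from the separated molecules and given in electronic energy, in the gas phase, at ωB97M-V/def2-TZVP//B3LYP-D3(BJ)/def2-SVP. The saddle point carries a 25.2 kcal/mol barrier at ωB97M-V/def2-TZVP//B3LYP-D3(BJ)/def2-SVP in the gas phase, in electronic energy, above the separated molecules. On the barrier, the blind forecast of 27.0 kcal/mol for the barrier in electronic energy above the separated molecules at ωB97M-V/def2-TZVP//B3LYP-D3(BJ)/def2-SVP in the gas phase proved 1.8 kcal/mol too high, which counts as a hit.

Next question: where does the count start? The separated molecules are one zero. The complex of the two partners is another. From that minimum the calculation has a 26.4 kcal/mol barrier at ωB97M-V/def2-TZVP//B3LYP-D3(BJ)/def2-SVP in the gas phase, in electronic energy, above the complex of the two partners. I want the same comparison once more, on the level of the geometries. Counted from the complex of the two partners the barrier in electronic energy at B3LYP-D3(BJ)/def2-SVP in the gas phase is 2.4 kcal/mol higher than counted from the separated molecules. The depth of the complex is no sharp number here: in a double-zeta basis close partners borrow each other's basis functions, and that lowers both the complex and the transition state by a few kcal/mol against the separated molecules.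

Now I hold the structures fixed and change only the level. One set of structures, the saddle point and the minima on both sides as optimised at B3LYP-D3(BJ)/def2-SVP, gives a barrier in electronic energy above the separated molecules in the gas phase of 19.1 kcal/mol at B3LYP-D3(BJ)/def2-SVP, 23.3 kcal/mol at B3LYP-D3(BJ)/def2-TZVP, 23.7 kcal/mol at M06-2X/def2-TZVP, 21.6 kcal/mol at ωB97X-D/def2-SVP and 25.2 kcal/mol at ωB97M-V/def2-TZVP. I take the shifts one at a time against the geometry's own level. First, in electronic energy in the gas phase, the change from B3LYP-D3(BJ)/def2-SVP to B3LYP-D3(BJ)/def2-TZVP//B3LYP-D3(BJ)/def2-SVP raises the barrier, counted from the separated molecules, by 4.2 kcal/mol. Second, in electronic energy in the gas phase, the change from B3LYP-D3(BJ)/def2-SVP to M06-2X/def2-TZVP//B3LYP-D3(BJ)/def2-SVP raises the barrier, counted from the separated molecules, by 4.6 kcal/mol. Third, in electronic energy in the gas phase, the change from B3LYP-D3(BJ)/def2-SVP to ωB97X-D/def2-SVP//B3LYP-D3(BJ)/def2-SVP raises the barrier, counted from the separated molecules, by 2.5 kcal/mol.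

Where does the step lead? The step has a reaction energy of -32.5 kcal/mol at ωB97M-V/def2-TZVP//B3LYP-D3(BJ)/def2-SVP in the gas phase, in electronic energy, between the separate, relaxed molecules of the two sides. The blind forecast of -27.0 kcal/mol for the reaction energy in electronic energy between the separate, relaxed molecules of the two sides at ωB97M-V/def2-TZVP//B3LYP-D3(BJ)/def2-SVP in the gas phase proved 5.5 kcal/mol too high. The path itself has a reaction energy of -29.5 kcal/mol at ωB97M-V/def2-TZVP//B3LYP-D3(BJ)/def2-SVP in the gas phase, in electronic energy, between the minima at the two ends of the path. I also note a reaction energy of -27.8 kcal/mol at B3LYP-D3(BJ)/def2-SVP in the gas phase, in electronic energy, between the minima at the two ends of the path.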